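How high is the barrier when `C1=CCC=C1` adds to `C=CC(N)=O` on the exo path and on the endo path, and what tells the two paths apart?

Start with what the drawing shows. In `NC(=O)[CH:8]=[CH2:5]` the amide group stands on C8, and C5, the other carbon of that double bond, is a methylene end with no group on it. In `C1[CH:7]=[CH:9][CH:1]=[CH:6]1` five carbon atoms form a ring. C7 and C6 are the outer carbons of the diene, and each is bonded to the one ring methylene that has no label. C9 and C1 lie between them, joined to each other by a single bond, and they carry only hydrogen.

Now ask what has to change. C7-C5 forms, and C6-C8 forms. C7-C9 drops to a single bond, C1-C6 drops to a single bond, C5-C8 drops to a single bond, and C9-C1 rises to a double bond. At the transition state the reacting atoms make a ring of six atoms.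

The fork lies in the name of the path, as the same bonds change on both. The exo path ends in `NC(=O)[C@@H]1C[C@H]2C=C[C@@H]1C2` and the endo path in `NC(=O)[C@@H]1C[C@@H]2C=C[C@H]1C2`. In both transition states the amide carbonyl group is s-cis to the reacting C5-C8 double bond.

From the structures alone, one would look to the amide group on C8 for the difference. The forecaster reasoned that the endo arrangement would place the carbonyl group over the inner carbons of the diene, with a stabilising overlap with C9 and C1. The exo path was thought to lose this overlap. The forecaster thought that the amide group was small enough to keep any penalty on the endo side slight. The forecaster judged that the overlap should outweigh that penalty. The forecaster expected that the endo path would have the lower barrier.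

In what follows, energies are given in electronic energy at ωB97M-V/def2-TZVP//B3LYP-D3(BJ)/def2-SVP in the gas phase, unless something else is named, and a barrier is counted from the separated molecules. The blind forecast that the endo path would have the lower barrier does not hold: the barrier in electronic energy above the separated molecules at ωB97M-V/def2-TZVP//B3LYP-D3(BJ)/def2-SVP in the gas phase on the exo path, 13.2 kcal/mol, and that on the endo path, 13.3 kcal/mol, are about the same.

To look behind those barriers, go to the transition states themselves. On the exo path, C7-C5 at the exo transition state, 2.11 Å, is shorter than C6-C8, 2.35 Å. On the endo path, C7-C5 at the endo transition state, 2.10 Å, is shorter than C6-C8, 2.37 Å.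

For the progress of the bonds and for the atoms, one convention is needed: by bond order is meant the Wiberg bond order in the IAO basis, by charge the IAO charge, at B3LYP-D3(BJ)/def2-SVP. The transition state is early in both paths. Set side by side, the two paths are about the same in the C7-C5 distance, the C6-C8 distance, the charge on C7, the charge on C6, the charge on C5 and the charge on C8, all at the transition state.

Back to the barriers, then. The barrier in electronic energy above the separated molecules at ωB97M-V/def2-TZVP//B3LYP-D3(BJ)/def2-SVP in the gas phase of the endo path and that of the exo path lie 0.1 kcal/mol apart, which counts as about the same. The exo path and the endo path lie too close to name a winner.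

For the two products, the reaction energy in electronic energy between the separate, relaxed molecules of the two sides at ωB97M-V/def2-TZVP//B3LYP-D3(BJ)/def2-SVP in the gas phase on the exo path, -30.7 kcal/mol, and that on the endo path, -29.9 kcal/mol, are about the same.

A second pair of barriers comes from the method behind the geometries: the barrier in electronic energy above the separated molecules at B3LYP-D3(BJ)/def2-SVP in the gas phase on the exo path, 7.4 kcal/mol, and that on the endo path, 8.0 kcal/mol, are about the same.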